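Notes on this one, straight from the drawing: `C=C[C:7]#[N+:6][O-:9].COC(=O)[C:2]#[C:4]C(F)(F)F>>C=C[c:7]1[n:6][o:9][c:2](C(=O)OC)[c:4]1C(F)(F)F`. Look at what hangs on the reacting atoms. C7 carries a vinyl group and is triple-bonded to N6, and N6 holds O9; N6 has a formal plus charge, O9 a formal minus charge. That is the left molecule, `C=CC#[N+][O-]`. Its partner, `COC(=O)[C:2]#[C:4]C(F)(F)F`, is an alkyne with C2 and C4 as the two triple-bonded carbons, and neither has a hydrogen: C2 bears a methyl ester group through the ester's carbonyl carbon, C4 bears a trifluoromethyl group. The step drawn here, read from left to right, is a 1,3-dipolar cycloaddition of a nitrile oxide to an alkyne.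

Right side: one neutral molecule, `C=C[c:7]1[n:6][o:9][c:2](C(=O)OC)[c:4]1C(F)(F)F`, an isoxazole. Its five-membered ring runs C7, N6, O9, C2, C4 and back to C7, three ring atoms from the nitrile oxide and two from the alkyne. Two bonds form. C7-C4 is a new bond, joining the vinyl-bearing carbon to the carbon with the trifluoromethyl group. O9-C2 is a new bond too, joining the oxygen to the carbon with the ester group. The drawing has no bond that breaks outright. What is gone are the two triple bonds, C7-N6 and C4-C2: each of those atom pairs is a ring bond on the right. The formal charges on N6 and O9 are gone as well.

The geometries come from B3LYP-D3(BJ)/def2-SVP and stay the same at both levels; electronic energies in the gas phase are used throughout; by reaction energy is meant the difference between the separate, relaxed molecules of the two sides. This step's reaction energy reads -82.9 kcal/mol at M06-2X/def2-TZVP and -87.6 kcal/mol at ωB97M-V/def2-TZVP; the shift is -4.7 kcal/mol. Over 231 counted steps of this class, the same change of level shifts the reaction energy by -4.8 kcal/mol in the median, by -5.4 kcal/mol to -3.9 kcal/mol in eight of ten; this step is among those counted and lies inside that span. On a further step of the class, its reaction energy at M06-2X/def2-TZVP less 4.8 kcal/mol stands for the one at ωB97M-V/def2-TZVP, with a margin of 0.9 kcal/mol, that span's farthest reach from its median; the margin tells how well the one level can stand in for the other in this class, not how accurate either is. For this step the rule yields -82.9 kcal/mol less 4.8 kcal/mol, that is -87.7 kcal/mol, against -87.6 kcal/mol at ωB97M-V/def2-TZVP, a gap of 0.1 kcal/mol, inside the margin.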